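Given `[H]/N=C1/[N:3]([CH:7]=[O:9])[CH2:4]1>>[H]/N=C1/[N:3]=[CH:7][O:9][CH2:4]1`, what does it take to make C4-O9 and break C4-N3, and how high is the barrier of that step?

The class of this step gathers steps that start from one molecule, drawn from two public data sets and recomputed at one level, in each of which, as here, a carbon-oxygen bond forms, a carbon-nitrogen bond breaks, a carbon-nitrogen single bond becomes a double bond and a carbon-oxygen double bond becomes a single bond. For the class it counts which bonds change and which of them share an atom, nothing else in the molecule; no member has more than 10 non-hydrogen atoms.

Start with the reactant. It holds a three-membered ring made of N3, C4 and one unlabelled carbon, and that carbon carries an exocyclic imine group with its hydrogen on nitrogen. N3 is a ring nitrogen with three bonds to carbon: to C4, to the imine carbon and to C7. C7 is the carbon of a formyl group, bearing one hydrogen and doubly bonded to O9. C4 is a methylene carbon, bearing two hydrogens and bonded to the imine carbon as well as to N3. O9 is a terminal oxygen, attached to C7 alone.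

Now the changes. C4-N3 breaks, and the three-membered ring opens. C4-O9 forms. C7-N3 rises to a double bond, and C7-O9 drops to a single bond. At the saddle point N3, C4, O9 and C7 form a ring of four atoms. The product is a five-membered ring closed by the new C4-O9 bond: O9 now bridges C4 and C7, and N3 now bears C7 and the imine carbon.

The two barriers told here count from the minimum at the reactant end of the path; in this class one molecule passes through the saddle point; all at B3LYP-D3(BJ)/def2-SVP in the gas phase, the geometries and harmonic frequencies too. A barrier with zero-point energy is the electronic barrier plus the change in the energy that vibrations retain at absolute zero. This step's barrier: 38.4 kcal/mol in electronic energy, 36.6 kcal/mol with zero-point energy; the correction is -1.8 kcal/mol. -2.5 kcal/mol is the median correction over 111 of the class's steps, and -2.8 kcal/mol to -1.6 kcal/mol holds four in five of them; the step told here lies inside that range. With 2.5 kcal/mol taken off, the electronic barrier met the barrier with zero-point energy within 0.9 kcal/mol in at least four of five counted steps; the same serves for a further step of the class. The rule's answer for this step is 35.9 kcal/mol, the calculated barrier 36.6 kcal/mol; they part by 0.7 kcal/mol: inside the margin.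

How often such an estimate holds was counted on some computed cases of the class; for further cases it may hold less often.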